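In `O=[C:7]=[CH:8]/[CH:1]=[C:5](/c1ccccc1)[CH:9]=[CH2:3]>>O=[C:7]1[CH2:3][CH:9]=[C:5](c2ccccc2)[CH:1]=[CH:8]1`, which bonds have to be made and broken between the labelled atoms, C7-C3 among them? As drawn, from left to right, this step is a six-electron ring closure of a dienylketene to a cyclohexa-2,4-dienone.

What is the molecule on the left? It is an open chain. C7 is the ketene carbon, double-bonded to the oxygen and to C8. C8 is single-bonded to C1, C1 is double-bonded to C5, and C5 is single-bonded to C9, which is double-bonded to the methylene end C3.

What has to be made? C7-C3 forms, joining the two ends of the chain. It is the one new bond, and no bond breaks outright.

What happens to the bonds between? C7-C8 drops to a single bond. C8-C1 rises to a double bond. C1-C5 drops to a single bond. C5-C9 rises to a double bond. C9-C3 drops to a single bond.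

What sits at the two atoms of the new bond? C7 bears the oxygen and no hydrogen, and becomes the ketone carbon of the ring. C3 bears two hydrogens on both sides of the arrow. The phenyl group stands on C5.

Every barrier is taken from the minimum at the reactant end of the path; all barriers rest on electronic energies from B3LYP-D3(BJ)/def2-SVP; nothing was optimised in a solvent model: the gas-phase geometries are kept, and the energy in such a model is computed on them as they are.

This step's barrier stands at 6.7 kcal/mol in the gas phase and at 6.5 kcal/mol in a conductor-like polarizable continuum model of toluene, a shift of -0.2 kcal/mol with the change of medium.

Across the 67 steps counted in this class, the shifts centre on a median of -0.2 kcal/mol, with eight of ten inside -0.3 kcal/mol to -0.1 kcal/mol; this step is one of the counted; it lies within that span.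

Turning to a further step of this class, take 0.2 kcal/mol off its barrier in the gas phase to estimate the one in the conductor-like model of toluene; that estimate has a margin of 0.1 kcal/mol, the farthest that the span runs from its median; such a margin leaves the continuum model's own error aside.

For the step at hand, 6.7 kcal/mol less 0.2 kcal/mol gives 6.5 kcal/mol, the very value computed in the conductor-like model of toluene, to the tenth; the barrier in the gas phase, left as it is, lies 0.2 kcal/mol from the value computed in the conductor-like model of toluene.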